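`CS[C:1]([O:6][CH2:7][C:2](c1ccccn1)=[CH2:9])=[S:3]`

How high is the barrier of the step below, and from what is it counted in each quoted number?

C1 carries a methylthio group, the doubly bonded sulfur S3 and the oxygen O6. O6 is bonded to the methylene carbon C7, and C7 is joined to C2; C2 bears a pyridine ring, attached at the ring carbon next to nitrogen, and the terminal methylene carbon C9. The reaction as drawn is `CS[C:1]([O:6][CH2:7][C:2](c1ccccn1)=[CH2:9])=[S:3]>>CS[C:1](=[O:6])[S:3][CH2:9][C:2](c1ccccn1)=[CH2:7]`. The step drawn here, read from left to right, is a concerted [3,3] rearrangement of an O-allylic thiono compound to the S-allylic thiolo compound. S3-C9 forms and O6-C7 breaks in the same step. C1-O6 rises to a double bond and S3-C1 drops to a single bond; C7-C2 rises to a double bond and C2-C9 drops to a single bond. At the saddle point the reacting atoms form a ring of six atoms, in a chair.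

A forecaster working from the structures alone would expect the soft sulfur S3 to reach C9 easily. Although an allyl unit carries its charge mainly on its end carbons, here C7 and C9, the forecaster mistakenly reasoned that the pyridine ring on C2 could spread the partial charge at that middle carbon. It expected a slight saving in the barrier from this. The forecaster reasoned that the carbon-oxygen double bond gained would be much stronger than the carbon-sulfur double bond lost. It reasoned that the single bonds traded would differ much less, so the exchange should run clearly downhill.

Energies are given in electronic energy at ωB97M-V/def2-TZVP//B3LYP-D3(BJ)/def2-SVP in the gas phase, unless something else is named, and a barrier is counted from the reactant at its lowest located minimum. Bare electronic energy comes first: the calculation gives a 29.1 kcal/mol barrier in electronic energy above the reactant at its lowest located minimum at ωB97M-V/def2-TZVP//B3LYP-D3(BJ)/def2-SVP in the gas phase. The blind forecast of 27.0 kcal/mol for the barrier in electronic energy above the reactant at its lowest located minimum at ωB97M-V/def2-TZVP//B3LYP-D3(BJ)/def2-SVP in the gas phase was 2.1 kcal/mol too low.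

Next on the ladder of energies stands a 27.4 kcal/mol barrier in electronic energy with zero-point energy above the reactant at its lowest located minimum at ωB97M-V/def2-TZVP//B3LYP-D3(BJ)/def2-SVP in the gas phase. After it comes a 27.2 kcal/mol barrier in enthalpy above the reactant at its lowest located minimum at ωB97M-V/def2-TZVP//B3LYP-D3(BJ)/def2-SVP in the gas phase. The free energy of activation is the difference in Gibbs free energy between the saddle point and the reactant, the quantity that governs the rate of the step. The calculation arrives at a 27.9 kcal/mol barrier in free energy (harmonic, 1 atm) above the reactant at its lowest located minimum at ωB97M-V/def2-TZVP//B3LYP-D3(BJ)/def2-SVP in the gas phase. With the low modes treated differently, the figure is a 27.8 kcal/mol barrier in free energy (low modes after Grimme, 1 atm) above the reactant at its lowest located minimum at ωB97M-V/def2-TZVP//B3LYP-D3(BJ)/def2-SVP in the gas phase. The other standard state yields a 27.9 kcal/mol barrier in free energy (harmonic, 1 M) above the reactant at its lowest located minimum at ωB97M-V/def2-TZVP//B3LYP-D3(BJ)/def2-SVP in the gas phase. Applying both settings leaves a 27.8 kcal/mol barrier in free energy (low modes after Grimme, 1 M) above the reactant at its lowest located minimum at ωB97M-V/def2-TZVP//B3LYP-D3(BJ)/def2-SVP in the gas phase.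

The reactant at its lowest located minimum is one start of the count; the path itself begins at a minimum of its own. The computed path shows a 24.0 kcal/mol barrier in electronic energy above the minimum at the reactant end of the path at ωB97M-V/def2-TZVP//B3LYP-D3(BJ)/def2-SVP in the gas phase.

What remains is where the step leads. The path closes with a reaction energy in electronic energy between the minima at the two ends of the path at ωB97M-V/def2-TZVP//B3LYP-D3(BJ)/def2-SVP in the gas phase that comes to -8.0 kcal/mol. The same ends show a reaction energy in electronic energy between the minima at the two ends of the path at B3LYP-D3(BJ)/def2-SVP in the gas phase that comes to -7.7 kcal/mol. The step also has a reaction energy in electronic energy between the separate, relaxed molecules of the two sides at ωB97M-V/def2-TZVP//B3LYP-D3(BJ)/def2-SVP in the gas phase that comes to -15.7 kcal/mol. On the reaction energy, the blind forecast of -17.0 kcal/mol for the reaction energy in electronic energy between the separate, relaxed molecules of the two sides at ωB97M-V/def2-TZVP//B3LYP-D3(BJ)/def2-SVP in the gas phase was 1.3 kcal/mol too low, which counts as a hit.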